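`C[Si-:6](C)[S@H+:5]CCC(F)(F)F>>C[SiH:6](C)[S:5]CCC(F)(F)F`

`C[Si-:6](C)[S@@H+:5]CCc1cc(F)cc(F)c1>>C[SiH:6](C)[S:5]CCc1cc(F)cc(F)c1`

As drawn, from left to right, either reaction is a shift of a hydrogen from sulfur to silicon in the Lewis adduct of a silylene with a single thiol molecule, the second half of the insertion into the S-H bond, computed in the gas phase.

The single change between the two structures is the group at the end of the two-carbon chain on sulfur: the trifluoromethyl member carries a trifluoromethyl group there, with three fluorine atoms on one carbon, and the 3,5-difluorophenyl member carries a 3,5-difluorophenyl group, a benzene ring with two fluorine atoms, bound to the chain through a ring carbon. In each reactant, Si6 bears two methyl groups and a formal negative charge and is bonded to S5, which bears a formal positive charge, H5 and the chain. The reaction is the same in both members: Si6-H5 forms and S5-H5 breaks, and H5 is the one atom that changes its partner. Si6-S5 is drawn as a single bond on both sides. Two methylene carbons separate the changed group from S5; the group stands neither on a reacting atom nor on an atom next to one. Each product is a neutral silyl sulfide: Si6 bears two methyl groups, the former H5 and S5, and S5 bears Si6 and the chain, with a formal charge on neither atom.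

Which barrier is the lower is said only for gaps over 1.0 kcal/mol; the energies at both levels rest on the geometries optimised at B3LYP-D3(BJ)/def2-SVP; the two barriers have the same kind of zero: the reactant at its lowest located minimum; electronic energy and the gas phase apply to every barrier here.

The trifluoromethyl member comes to a barrier of 8.3 kcal/mol at B3LYP/def2-SVP, the 3,5-difluorophenyl member to one of 11.1 kcal/mol: the two lie 2.8 kcal/mol apart, and the trifluoromethyl member has the lower barrier.

For the trifluoromethyl member the barrier at B3LYP-D3(BJ)/def2-SVP is 10.6 kcal/mol, for the 3,5-difluorophenyl member it is 8.4 kcal/mol: the 3,5-difluorophenyl member has the lower barrier, by 2.2 kcal/mol.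

Between B3LYP/def2-SVP and B3LYP-D3(BJ)/def2-SVP the two barriers move by +2.3 kcal/mol (the trifluoromethyl member) and -2.7 kcal/mol (the 3,5-difluorophenyl member); the gap between the two, counted as the 3,5-difluorophenyl member's barrier less the trifluoromethyl member's, changes from +2.8 kcal/mol to -2.2 kcal/mol, by 5.0 kcal/mol.

With 157 pairs of 136 reactions of this class counted, by size, the median move is 0.8 kcal/mol for a barrier and 0.8 kcal/mol for a gap, and eight gaps of ten move by 2.2 kcal/mol or less; 72 of the pairs have a gap that is called at B3LYP/def2-SVP: at B3LYP-D3(BJ)/def2-SVP the order is kept in 31 of these, turned round in 7 and too close to call in 34; the class's count takes in this pair too.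

With a further pair of the class in view, carry the gap over from B3LYP/def2-SVP to B3LYP-D3(BJ)/def2-SVP unchanged and allow 2.2 kcal/mol, which covers eight cases of ten; a single barrier moves no further here than a gap: 0.8 kcal/mol in the median against 0.8 kcal/mol; these numbers are on the change of level alone, not on how true either level is.

The gap of this pair moves by 5.0 kcal/mol, which lies beyond the 2.2 kcal/mol that covers eight cases of ten; and the order is turned round: the lower barrier is the trifluoromethyl member's at B3LYP/def2-SVP and the 3,5-difluorophenyl member's at B3LYP-D3(BJ)/def2-SVP.

How often such an estimate holds was counted on some computed cases of the class; for further cases it may hold less often.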